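`CC1(N)C[CH:7](O)[C:4]1(C)[OH:3]`

Which bonds have to be made and broken between C7, C4, O3 and H3 in `CC1(N)C[CH:7](O)[C:4]1(C)[OH:3]>>CC(N)(C[CH2:7]O)[C:4](C)=[O:3]`? The bonds that change in this step: a carbon-hydrogen bond forms, a carbon-carbon bond breaks, a hydrogen-oxygen bond breaks and a carbon-oxygen single bond becomes a double bond; the members of its class, steps that start from one molecule, drawn from two public data sets and recomputed here, share this pattern. In the steps of one class the same bonds change and the same ones share an atom; the members have at most 10 non-hydrogen atoms.

What is the reactant? It is a cyclobutane, four carbons in one ring. Walk round it from C4 to C7, on to a methylene carbon, then to a carbon bearing a methyl group and an amino group, and back to C4. C4 is a tertiary alcohol carbon: it carries a methyl group and the hydroxyl group O3-H3. Its ring neighbour C7 is a secondary alcohol carbon, with a hydroxyl group of its own and one hydrogen. Where does H3 go? It passes from oxygen to carbon: O3-H3 breaks and C7-H3 forms. What happens to the ring? C7-C4, the bond between the two alcohol carbons, breaks, and the ring opens. C4-O3 rises to a double bond. At the saddle point, C7, C4, O3 and H3 form a ring of four atoms. What is new in the product? It is an open chain in which C4 is a ketone carbon, bearing its methyl group and the carbon with the methyl and amino groups, and C7 is a primary alcohol carbon with two hydrogens.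

The two barriers told here count from the minimum at the reactant end of the path; in this class one molecule passes through the saddle point; all at B3LYP-D3(BJ)/def2-SVP, geometries and harmonic frequencies too, as an ideal gas at 298.15 K and 1 atm. A Gibbs free energy of activation adds to the electronic barrier the changes in zero-point energy, thermal enthalpy and, times minus the temperature, entropy. This step has an electronic barrier of 72.8 kcal/mol; in free energy it stands at 68.8 kcal/mol: a correction of -4.0 kcal/mol. The class is counted over 191 steps: their median correction is -5.2 kcal/mol, and four in five of them fall between -6.4 kcal/mol and -3.9 kcal/mol; the step told here lies inside that range. On a further step of the class take 5.2 kcal/mol off the electronic barrier and keep a margin of 1.3 kcal/mol: that held in at least four of five counted steps. What the median correction gives here, 67.6 kcal/mol, misses the computed 68.8 kcal/mol by 1.2 kcal/mol: inside the margin.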